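`O=[c:8]1[o:5][c:3](-c2ccccc2)[n:6][n:9]1-c1ccncc1`

Two bonds have to be broken, C3-O5 and N9-C8, and no bond between separate atoms has to be made, in `O=[c:8]1[o:5][c:3](-c2ccccc2)[n:6][n:9]1-c1ccncc1>>O=[C:8]=[O:5].c1ccc([C:3]#[N+:6][N-:9]c2ccncc2)cc1`. As drawn, from left to right, this step is a loss of carbon dioxide from a 1,3,4-oxadiazol-2(3H)-one to a nitrile imine. The reactant is one molecule built around a five-membered ring of C8, O5, C3, N6 and N9. C8 is the carbonyl carbon of that ring: it carries an exocyclic oxygen by a double bond and is joined to O5 and to N9 by single bonds. C3 lies between O5 and N6, is drawn with a double bond to N6, and bears a phenyl group. N6 carries no substituent and is joined by a single bond to N9. N9 bears a pyridine ring, attached through the ring carbon opposite the pyridine nitrogen. No bond to hydrogen changes, and the phenyl group, the pyridine ring and the nitrogen-nitrogen bond appear unchanged on the product side. Cutting C3-O5 and N9-C8 opens the five-membered ring at two places and divides it into two pieces, one with C8 and O5, the other with C3, N6 and N9. The step thus turns one molecule into two. In carbon dioxide, C8-O5 rises to a double bond, and C8 bears two double bonds to oxygen. The nitrile imine is an open chain: C3 bears the phenyl group and a triple bond to N6, N6 carries a formal positive charge, and N9 carries a formal negative charge and the pyridine ring. Electronic energies in the gas phase, barriers from the reactant at its lowest located minimum; both levels on geometries from B3LYP-D3(BJ)/def2-SVP. This step's barrier reads 52.8 kcal/mol at B3LYP-D3(BJ)/def2-SVP and 49.7 kcal/mol at B3LYP-D3(BJ)/def2-TZVP, a move by -3.1 kcal/mol. Its class, 54 steps computed alike, has a median of -2.6 kcal/mol for that change, with eight of ten from -3.3 kcal/mol to -2.5 kcal/mol: this step lies inside that span. A next step of this class computed alike: its barrier at B3LYP-D3(BJ)/def2-SVP plus the class's median, give or take 0.7 kcal/mol, is what to expect at B3LYP-D3(BJ)/def2-TZVP: it held in eight of ten or more of these steps. On this step itself 52.8 kcal/mol with the median added gives 50.2 kcal/mol, 0.5 kcal/mol from the 49.7 kcal/mol at B3LYP-D3(BJ)/def2-TZVP: within that allowance; without the median added the miss is 3.1 kcal/mol; this step is itself among the 54 steps counted. B3LYP-D3(BJ)/def2-TZVP puts this step's barrier too low: on the same geometries ωB97M-V/def2-TZVP gives 59.2 kcal/mol.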